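`CC(C)(C)[C:6](=[CH2:9])[CH2:4][Se@@:3](C)=[O:7]`

Student: How far along its path does the saddle point of this step lie, and how does that stand among the other steps of its class?

Tutor: Start with the ring of atoms in which the bonds change. At the saddle point it holds five atoms, and going round it we meet Se3, O7, C9, C6 and C4, with C4 joined back to Se3. Every change in this step happens among those five atoms. The reaction as drawn is `CC(C)(C)[C:6](=[CH2:9])[CH2:4][Se@@:3](C)=[O:7]>>CC(C)(C)[C:6]([CH2:9][O:7][Se:3]C)=[CH2:4]`.

The step drawn here, read from left to right, is a [2,3]-sigmatropic rearrangement of an allylic sulfoxide or selenoxide (the Mislow-Evans type).

Now read the left side atom by atom. The reactant is an allylic selenoxide. Its selenium, Se3, carries a methyl group, a double bond to the oxygen O7 and a single bond to the methylene carbon C4. C4 is bonded to C6, and C6 is joined by a double bond to the terminal methylene carbon C9. The three carbons C4, C6 and C9 therefore make up the allyl unit, with selenium attached at its C4 end and with C9 free at the other end.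

What else stands at the reacting atoms? The central carbon C6 bears a tert-butyl group, which is directly next to both C4 and C9. C4 and C9 each carry two hydrogens and no other group. The methyl group on Se3 is next to O7 and C4.

On the right side, the product has a chain running from C9 through O7 to Se3, and Se3 still carries its methyl group. C4 is now a terminal methylene carbon, joined by a double bond to C6. The selenium is drawn with a defined configuration in the reactant and with none in the product.

Now compare the two sides bond by bond. C9-O7 forms, so the oxygen becomes attached to the other end of the allyl unit. C4-Se3 breaks, so the allyl unit is released from selenium at its original end. C6-C4 rises to a double bond. C9-C6 drops to a single bond. Se3-O7 drops to a single bond. The methyl group and the tert-butyl group stay where they are drawn, on Se3 and on C6.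

At B3LYP-D3(BJ)/def2-SVP in the gas phase: electronic energies, counted from the minimum at the reactant end of the path; a bond's progress is the share made of its change in Wiberg bond order between the path's two ends. This step's barrier is 9.2 kcal/mol and its reaction energy -18.6 kcal/mol. The saddle point in numbers: C9-O7 2.13 Å (bond order 0.32) and C4-Se3 2.52 Å (bond order 0.41). The 43 steps of its class, computed alike, have a median of 45% for how far the two forming and breaking bonds have come at the saddle point, and eight of ten lie between 39% and 48%; here it is 40% on the mean: this step lies at the lower edge of that span, within a point of its end. Halved at the median of their reaction energies, -10.6 kcal/mol, these steps show a median of 42% at the saddle points of the more downhill half and of 47% in the other half: in this class the bonds have come less far at the saddle points of the more downhill steps; this step is of the more downhill half. Three classes computed alike, in the order of their median reaction energies, each with that median and with the median of how far the bonds have come at its saddle points: a 1,3-dipolar cycloaddition of an azimine to an alkyne, 298 steps: -50.3 kcal/mol, 30%; this step's class, 43 steps: -10.6 kcal/mol, 45%; a cheletropic loss of carbon monoxide from a cyclic ketone to a diene, 382 steps: +28.9 kcal/mol, 58%. A next step of this step's class has 6 points to allow for around the class's median: eight of ten or more of its steps keep within that; less far the more downhill that next step is. At the more reliable ωB97M-V/def2-TZVP the median reaction energy for this step's class would be about -2 kcal/mol in place of -10.6 kcal/mol.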